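The reactant `C[Si](C)(C)[C@@H:1]([CH:4]=[CH2:8])[O:3][C:9](C)=[CH2:5]` carries a trimethylsilyl group on C1, the carbon that is also bonded to O3 and to the vinyl group made of C4 and C8. On the other side of O3 stands C9, which bears a methyl group and the methylene end C5. The product is `C[Si](C)(C)/[CH:1]=[CH:4]/[CH2:8][CH2:5][C:9](C)=[O:3]`.

Which bonds must change? C5-C8 forms and O3-C1 breaks. C9-O3 rises to a double bond, and so does C1-C4. C5-C9 drops to a single bond, and so does C4-C8. The reacting atoms form a ring of six atoms at the transition state, and its shape is a boat.

What would one expect for the energy of reaction? The forecaster reasoned that a strong carbonyl group replaces a carbon-carbon double bond. It reasoned also that a weak allylic carbon-oxygen single bond is traded for a carbon-carbon single bond. The forecaster thought the silyl-bearing trans alkene of the product a comfortable arrangement, so the reaction was expected to release energy clearly.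

What would one expect for the climb? The forecaster assumed that a chair would be the relaxed form of such a ring. It reasoned that the boat should pay a penalty on top of the chair's barrier through eclipsing along the forming and breaking bonds.

Before any energy the convention has to be fixed: what follows is electronic energy at ωB97M-V/def2-TZVP on geometries from B3LYP-D3(BJ)/def2-SVP in the gas phase wherever nothing else is named, with each barrier counted from the reactant at its lowest located minimum.

How high is the saddle point in that convention? The calculation finds a barrier in electronic energy above the reactant at its lowest located minimum at ωB97M-V/def2-TZVP//B3LYP-D3(BJ)/def2-SVP in the gas phase that comes to 32.5 kcal/mol. The blind forecast of 31.0 kcal/mol for the barrier in electronic energy above the reactant at its lowest located minimum at ωB97M-V/def2-TZVP//B3LYP-D3(BJ)/def2-SVP in the gas phase lies 1.5 kcal/mol under the calculated value and counts as a hit.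

What does the zero-point energy do to this number? Here going from electronic energy to electronic energy with zero-point energy at B3LYP-D3(BJ)/def2-SVP in the gas phase moves the barrier, counted from the reactant at its lowest located minimum, by 1.0 kcal/mol, which counts as about the same.

And the enthalpy? In the calculation, going from electronic energy to enthalpy at B3LYP-D3(BJ)/def2-SVP in the gas phase lowers the barrier, counted from the reactant at its lowest located minimum, by 1.4 kcal/mol.

The next kind is the harmonic free energy, for which going from electronic energy to free energy (harmonic, 1 atm) at B3LYP-D3(BJ)/def2-SVP in the gas phase moves the barrier, counted from the reactant at its lowest located minimum, by 0.1 kcal/mol, which counts as about the same.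

The free energy can also be quoted for another standard state. The standard state of a free energy for dissolved species is a fixed concentration of one mole per litre in place of a fixed gas pressure. With the low modes treated after Grimme and this standard state, the same saddle point has a barrier in free energy (low modes after Grimme, 1 M) above the reactant at its lowest located minimum at ωB97M-V/def2-TZVP//B3LYP-D3(BJ)/def2-SVP in the gas phase that comes to 32.1 kcal/mol.

From where else can the count start? Counting from the end of the path itself yields a barrier in electronic energy above the minimum at the reactant end of the path at ωB97M-V/def2-TZVP//B3LYP-D3(BJ)/def2-SVP in the gas phase that comes to 32.5 kcal/mol.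

There remains the energy of reaction: the blind forecast of -20.0 kcal/mol for the reaction energy in electronic energy between the separate, relaxed molecules of the two sides at ωB97M-V/def2-TZVP//B3LYP-D3(BJ)/def2-SVP in the gas phase lies 2.4 kcal/mol over the calculated value.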